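The question is how high the barrier of the step `C[CH2:5][OH:3].Clc1ccc(C[CH:7]=[O:9])cc1>>C[CH:5]=[O:3].Clc1ccc(C[CH2:7][OH:9])cc1` stands at each of several levels of theory, on one set of structures.

Two bonds must form, H5-C7 and H3-O9, and two must break, H5-C5 and O3-H3. H5 leaves C5 for C7, and H3 leaves O3 for O9. In the drawing, C5-O3 rises to a double bond and C7-O9 drops to a single bond. C5 bears a methyl group, and C7 is joined to a methylene group on the chlorophenyl ring. One molecule gives up both hydrogens, `CCO` becoming `CC=O`, and the other takes them up, `O=CCc1ccc(Cl)cc1` becoming `OCCc1ccc(Cl)cc1`. The step drawn here, read from left to right, is an uncatalysed transfer of two hydrogens from an alcohol to a carbonyl group.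

The saddle point and the minima on both sides were optimised at B3LYP-D3(BJ)/def2-SVP, and each other level is a single point on those geometries. How high is the barrier at the level of the optimisation? What do the single points give for the barrier and for the reaction energy? How large is the shift at each of them?

Here the level is B3LYP-D3(BJ)/def2-SVP in the gas phase, energies are told in electronic energy and a barrier is measured from the separated molecules, save where something else is named. For the optimised structures, the calculation finds a barrier of 18.2 kcal/mol at B3LYP-D3(BJ)/def2-SVP in the gas phase, in electronic energy, above the separated molecules. The single point that changes the basis set alone gives a barrier of 21.3 kcal/mol at B3LYP-D3(BJ)/6-31G(d)//B3LYP-D3(BJ)/def2-SVP in the gas phase, in electronic energy, above the separated molecules. The next single point, with another functional and another basis set, gives a barrier of 26.6 kcal/mol at ωB97M-V/def2-TZVP//B3LYP-D3(BJ)/def2-SVP in the gas phase, in electronic energy, above the separated molecules. The last of them, with a third functional, has a barrier of 25.4 kcal/mol at ωB97X-D/def2-TZVP//B3LYP-D3(BJ)/def2-SVP in the gas phase, in electronic energy, above the separated molecules.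

Now the two sides of the step, taken in the same order of levels. The optimised minima have a reaction energy of -2.9 kcal/mol at B3LYP-D3(BJ)/def2-SVP in the gas phase, in electronic energy, between the separate, relaxed molecules of the two sides. The single point with the changed basis set has a reaction energy of -2.8 kcal/mol at B3LYP-D3(BJ)/6-31G(d)//B3LYP-D3(BJ)/def2-SVP in the gas phase, in electronic energy, between the separate, relaxed molecules of the two sides. The next one comes to a reaction energy of -2.6 kcal/mol at ωB97M-V/def2-TZVP//B3LYP-D3(BJ)/def2-SVP in the gas phase, in electronic energy, between the separate, relaxed molecules of the two sides. The last one comes to a reaction energy of -2.5 kcal/mol at ωB97X-D/def2-TZVP//B3LYP-D3(BJ)/def2-SVP in the gas phase, in electronic energy, between the separate, relaxed molecules of the two sides.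

What remains is the shift of each barrier against the level of the optimisation. Beginning with the changed basis set, in electronic energy in the gas phase, the change from B3LYP-D3(BJ)/def2-SVP to B3LYP-D3(BJ)/6-31G(d)//B3LYP-D3(BJ)/def2-SVP raises the barrier, counted from the separated molecules, by 3.1 kcal/mol. For the next single point, in electronic energy in the gas phase, the change from B3LYP-D3(BJ)/def2-SVP to ωB97M-V/def2-TZVP//B3LYP-D3(BJ)/def2-SVP raises the barrier, counted from the separated molecules, by 8.4 kcal/mol. For the last one, in electronic energy in the gas phase, the change from B3LYP-D3(BJ)/def2-SVP to ωB97X-D/def2-TZVP//B3LYP-D3(BJ)/def2-SVP raises the barrier, counted from the separated molecules, by 7.2 kcal/mol.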